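What does the step `CC(C)(C)OC(=O)[C:6]#[C:8][CH2:4][O:3][S:9]C>>CC(C)(C)OC(=O)[C:6]([S@@:9](C)=[O:3])=[C:8]=[CH2:4]` make and break, and what stands at its reacting atoms?

C6-S9 has to be made and C4-O3 has to be broken. As drawn, from left to right, this step is a [2,3]-sigmatropic rearrangement of a propargylic sulfenate to an allenyl sulfoxide. The reactant is an open chain: a tert-butyl ester group on C6, the triple bond C6-C8, the methylene carbon C4 on C8, then O3 and S9, with a methyl group on S9. The product is an allene, with C6 doubly bonded to C8 and C8 doubly bonded to the terminal methylene carbon C4. The new bond C6-S9 joins sulfur to the alkyne carbon that bears the ester group, the one not bonded to C4. Once C4-O3 is lost, C4 is bonded to C8 and two hydrogens alone. O3-S9 rises to a double bond, and C8-C4 rises to a double bond as well. C6-C8, triple in the reactant, is double in the product. C8 carries no hydrogen and no substituent beyond C6 and C4. S9 is a stereocentre as drawn, bonded to O3, the methyl group and C6. At the transition state the reacting atoms C6, C8, C4, O3 and S9 form a ring of five atoms.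

All energies are electronic energies in the gas phase; both levels are run on one set of geometries, from B3LYP-D3(BJ)/def2-SVP; reaction energies are differences between the reactant and the product, each at its lowest located minimum. For this step the calculation gives a reaction energy of -4.6 kcal/mol at M06-2X/def2-TZVP and of -7.5 kcal/mol at ωB97M-V/def2-TZVP: a shift of -2.9 kcal/mol. Over 138 counted steps of this class, the median shift is -2.6 kcal/mol and eight of ten fall between -3.4 kcal/mol and -1.9 kcal/mol; among those counted, this step lies inside that span. For a further step in this class, the estimate of the reaction energy at ωB97M-V/def2-TZVP is the value at M06-2X/def2-TZVP less 2.6 kcal/mol; 0.8 kcal/mol is the margin, that span's farthest reach from its median; what the margin covers is the shift's spread among the counted steps, not the error of either level. Worked on this step, -4.6 kcal/mol less 2.6 kcal/mol makes -7.2 kcal/mol, where ωB97M-V/def2-TZVP gives -7.5 kcal/mol, a gap of 0.3 kcal/mol, inside the margin; the rule aside, 2.9 kcal/mol separates the value at M06-2X/def2-TZVP from the value at ωB97M-V/def2-TZVP.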